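The reaction as drawn is `C(F)(F)(F)Oc1ccc2nc(NC(=O)N(c3[c:4]cccc3S)C[CH:9]=[CH2:1])sc2c1>>c1cc(c2[c:4](c1)[C@@H:9]([CH2:1])CN2C(Nc1sc2c(ccc(c2)OC(F)(F)F)n1)=O)S`. C4 is the aryl carbon that bears the radical, and it stands ortho to the ring carbon carrying the urea nitrogen. The thiol group occupies the other ortho position. That same nitrogen carries the allyl group, with C9 as the internal alkene carbon and C1 as the methylene end. The far side of the urea holds a benzothiazole with a trifluoromethoxy group. The change drawn is an attack of an aryl radical on an allyl group that makes a five-membered ring. C9-C4 forms, and C1-C9 becomes a single bond, which leaves the radical on C1.

The forecaster reasoned that an aryl sigma radical should be very reactive and poorly stabilised. The forecaster expected a strongly exothermic step with an early transition state. The forecaster judged that closures of this type should be very fast, and it reasoned that the short tether should add some cost. The forecaster thought that the thiol group would twist the nitrogen plane and bring the allyl arm close to the in-plane radical orbital. The forecaster expected an early transition state to leave the forming C9-C4 bond long, and it expected the tether to shorten that bond slightly against an open intermolecular addition.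

The saddle point shows a C9-C4 separation of 2.27 Å in the transition structure and a C1-C9 distance of 1.35 Å at the saddle. The guess of 2.27 Å for C9-C4 is exactly the calculated value. Beside these stand a C1-C9 distance of 1.32 Å at the reactant end of the path, a C1-C9 distance of 1.48 Å at the product end of the path and a C9-C4 distance of 1.52 Å at the product end.

The next question is the height of the climb, and here values are gas-phase electronic energy, counted from the minimum at the start of the path. OrbMol v2 (a neural network potential) supplied the structures and energies. The closure has a barrier that comes to 5.2 kcal/mol. The blind forecast of 6.0 kcal/mol for the barrier lies 0.8 kcal/mol over the calculated value. For the step as a whole, the calculation gives a reaction energy of -30.5 kcal/mol between the two end minima. One initial conformer underlies the barrier. The potential imitates ωB97M-V in def2-TZVPD.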